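I begin with the drawing: `CC(C)(C)O[C@:1](Oc1ccccc1)([N@H+:6]1[C@H](CO)Cc2cc(Cl)ncc2[C@@H]1c1cc(F)cc(Cl)c1)[O-:3].[c:11]1([nH:9]cccc1)=[O:8]>>C1[C@@H](CO)[N:6]([C@@H](c2cc(cc(c2)Cl)F)c2c1cc(nc2)Cl)[C@:1](Oc1ccccc1)([OH:3])OC(C)(C)C.[OH:8][c:11]1cccc[n:9]1`. C1 carries three oxygens and N6. O3 is the oxygen with the negative charge. The other two oxygens bear a tert-butyl group and a phenyl ring. N6 sits in a ring, bears H6 and holds the positive charge. In the second molecule, the pyridone, N9 bears H9 and sits next to C11. C11 carries O8 as a carbonyl oxygen.

The change drawn is a proton relay through 2-pyridone which converts a zwitterionic tetrahedral adduct into the neutral one.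

What must change? O3-H9 forms. H6-O8 forms. N6-H6 breaks. N9-H9 breaks. That makes two bonds formed and two broken. H9 moves from N9 to O3, and H6 moves from N6 to O8. In the product, C11 bears O8 as a hydroxyl group.

Here I turn to what a forecaster expected from the structures alone. The forecaster judged the negatively charged O3 to be by far the strongest base present. It expected H9 to sit largely on O3 at the saddle point. The forecaster reasoned that the pyridone would then resemble its anion. That should make O8 basic enough to pull H6. It reasoned that the carbon with three oxygens would make the proton on N6 very acidic. It expected N6-H6 to be clearly stretched at the saddle point, with H6 nearer N6 than O8. The forecaster reasoned that the separated charges of the reactant would be very costly. It expected their removal to release far more energy than the pyridone's change of form would cost. The step should be strongly downhill, and that should hold the barrier down.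

Now the geometry. I open with N6-H6 of length 1.04 Å at the reactant end and N9-H9 measuring 1.04 Å at the path's start. The next picture shows O3-H9 at 1.10 Å and H6-O8 at 1.40 Å and N6-H6 at 1.15 Å and N9-H9 at 1.43 Å at the saddle.

The guess of 1.12 Å for O3-H9 ended up 0.02 Å too long.

The forecast of 1.22 Å for N6-H6 lay 0.07 Å too long.

Then I note O3-H9 measuring 0.99 Å in the path's last minimum and H6-O8 measuring 0.99 Å at the end of the path.

I want a second measure.

Wiberg bond orders were taken from GFN2-xTB.

Taking the two protons on O3 and N6, I get a bond order of 0.57 for O3-H9 at the saddle and a bond order of 0.61 for N6-H6. The two contacts on the pyridone side show a bond order of 0.27 for H6-O8 and a bond order of 0.28 for N9-H9. Among the heavy atoms I read a bond order of 1.10 for C1-O3, a bond order of 0.81 for N6-C1 and a bond order of 1.34 for O8-C11.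

I commit to the energy now.

The zero is the minimum at the start of the path, in gas-phase free energy (low modes after Grimme, at 298 K and 1 atm), except where stated; at the start of the path the molecules lie together as a single complex.

The neural network potential OrbMol v2 provided both energies and geometries.

The climb comes out as a 5.6 kcal/mol barrier. One initial conformer underlies the barrier.

The blind forecast of 3.0 kcal/mol for the barrier proved 2.6 kcal/mol too low.

One question remains: where do the products stand? The calculation shows a 0.4 kcal/mol reaction energy, between the two end minima, with the products together as one complex. At this level and from this zero, the forecast of a strongly downhill step did not hold. The potential approximates ωB97M-V/def2-TZVPD. To agree with DFT on steps of this kind, the energy of the saddle point was lowered by three tenths of a kcal/mol.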